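`c1ccc([C:6]#[N+:1][CH2-:9])cc1.Fc1ccc([C:5]#[CH:2])cc1>>Fc1ccc([C:5]2=[CH:2][C:6](c3ccccc3)=[N:1][CH2:9]2)cc1`

`c1ccc([C:6]#[N+:1][CH2-:9])cc1.c1ccc([C:5]#[CH:2])nc1>>c1ccc([C:6]2=[N:1][CH2:9][C:5](c3ccccn3)=[CH:2]2)cc1`

As drawn, from left to right, either reaction is a 1,3-dipolar cycloaddition of a nitrile ylide to an alkyne.

The single change between the two structures is the aryl ring on the alkyne: the 4-fluorophenyl member carries a benzene ring with a fluorine on it, and the 2-pyridyl member carries a pyridine ring. The rest of the two drawings is alike. The nitrile ylide is the same molecule in both: a phenyl ring on C6, C6 triply bonded to a positively charged N1, and N1 singly bonded to C9, a methylene carbon with a formal negative charge. The other reactant is a terminal alkyne, with a hydrogen on C2 and the aryl ring on C5. In both members two bonds form, C6-C2 and C9-C5, and no bond breaks as drawn. The C2-C5 triple bond becomes a double bond, and the carbon-nitrogen triple bond of the ylide becomes a double bond as well. The changed group sits directly on C5, an atom that takes on one of the two new bonds. In the 4-fluorophenyl member the fluorine stands on the ring carbon opposite the one joined to C5. In the 2-pyridyl member the ring nitrogen stands right beside the ring carbon joined to C5. Each product is a five-membered ring made of C5, C2, C6, N1 and C9. The phenyl ring stays on C6, the changed aryl ring stays on C5, and C9 is a plain methylene between N1 and C5.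

A barrier means, for both members, the height above the separated molecules; no structure is optimised anew for the other kind of energy: geometries and harmonic frequencies are those of B3LYP-D3(BJ)/def2-SVP; the level and the medium stay the same throughout: B3LYP-D3(BJ)/def2-SVP, in the gas phase; which barrier is the lower is said only for gaps over 1.0 kcal/mol; 298.15 K and 1 atm, ideal gas, are the conditions of the free energies; the free energy, unlike the electronic energy, counts that two separate molecules give up free motion to reach one saddle point.

In electronic energy the barrier is 4.9 kcal/mol for the 4-fluorophenyl member and 2.1 kcal/mol for the 2-pyridyl member; between the two lies a gap of 2.8 kcal/mol, the 2-pyridyl member being the lower.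

The 4-fluorophenyl member's barrier stands at 16.2 kcal/mol and the 2-pyridyl member's at 13.7 kcal/mol in free energy: the 2-pyridyl member has the lower barrier, by 2.5 kcal/mol.

The barriers move by +11.3 kcal/mol for the 4-fluorophenyl member and by +11.6 kcal/mol for the 2-pyridyl member between electronic energy and free energy: the gap (the 2-pyridyl member's barrier less the 4-fluorophenyl member's) goes from -2.8 kcal/mol to -2.5 kcal/mol and so moves by 0.3 kcal/mol.

Across 164 counted pairs of 191 reactions in this class, a single barrier moves by a median of 12.4 kcal/mol, the gap of a pair by a median of 0.5 kcal/mol, signs left aside; eight of ten gaps stay within 1.1 kcal/mol; among the 113 pairs with a called gap in electronic energy the order is the same in free energy for 100, the other way round for 1 and too close to call for 12; the count takes in this pair too.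

As for a further pair of this class, the gap in free energy is usually found within 1.1 kcal/mol of the gap in electronic energy; against a gap's 0.5 kcal/mol, a barrier's own median move is 12.4 kcal/mol: twice as much or more; how true the harmonic treatment is lies outside these numbers.

This pair's own move of the gap, 0.3 kcal/mol, lies within the 1.1 kcal/mol that covers eight cases of ten; the order of the two holds, with the 2-pyridyl member the lower in electronic energy as in free energy.

How often such an estimate holds was counted on some computed cases of the class; for further cases it may hold less often.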